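How high is the barrier for `C/[CH:1]=[CH:7]\O.C[C:4](=O)[C:6](C)=[CH2:5]>>C[C:4](=O)[CH:7](O)[CH2:1]C.C[C:6]#[CH:5]`, and what does its transition state look like?

The first thing the forecaster thought on seeing these structures was that the step would be one concerted group transfer through a cyclic arrangement. Before following that thought, let us read what is drawn, as you would at your desk. To keep the names straight, partner A is `[CH2:5]=[C:6](C)[C:4](C)=O`, which bears C4, C5, C6 and H5, and partner B is `C/[CH:1]=[CH:7]\O`, which bears C1 and C7. In partner A, the carbonyl carbon C4 carries a methyl group and is joined to C6. C6 carries another methyl group and a double bond to C5, and C5 bears H5. In partner B, C1 carries a methyl group and a double bond to C7, and C7 bears the hydroxyl group. H5-C1 forms, C4-C7 forms, C5-H5 breaks and C4-C6 breaks. C7-C1 drops to a single bond and C6-C5 rises to a triple bond. At the transition state the reacting atoms form a ring of six atoms: H5, C5, C6, C4, C7 and C1.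

Now back to the forecast. The forecaster expected a barrier above those of ordinary ene or Diels-Alder reactions, since two bonds would break in one step and an alkyne would form. The forecaster mistakenly reasoned that the hydroxyl group would make C7 electron rich, though an enol's electron-rich carbon is the far one, here C1, and on that premise expected that C7 would begin attacking the electrophilic carbon C4 early. That supposed help should lower the barrier only partly. The forecaster judged that turning an alkene pi bond into the weaker second pi bond of a terminal alkyne would make the reaction appreciably endothermic. The forecaster concluded that the transition state should resemble the products and lie late. Such a late structure should already have C4-C7 fairly short. H5 should likewise sit closer to C1 than to C5.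

Now we can turn to the calculation, and energies come first. For all of them, barriers are counted from the separated molecules; unless something else is named they are given in electronic energy, in the gas phase, at M06-2X/def2-TZVP//B3LYP-D3(BJ)/def2-SVP. Begin with the two ends of the reaction: the calculation finds a reaction energy of 12.4 kcal/mol in electronic energy between the separate, relaxed molecules of the two sides at M06-2X/def2-TZVP//B3LYP-D3(BJ)/def2-SVP in the gas phase. Splitting the barrier into distortion and interaction helps you see what the climb is made of: the 82.5 kcal/mol of electronic energy to distort partner A, the 42.3 kcal/mol of electronic energy to distort partner B and the electronic interaction energy of -61.7 kcal/mol between them add up to the barrier of 63.1 kcal/mol in electronic energy above the separated molecules at B3LYP-D3(BJ)/def2-SVP in the gas phase. Looking at the two partners one by one, the electronic distortion energy of partner A at B3LYP-D3(BJ)/def2-SVP in the gas phase, 82.5 kcal/mol, is larger than that of partner B, 42.3 kcal/mol. The frontier orbitals of the pair offer another view, and there the gap from the HOMO of partner A to the LUMO of partner B at B3LYP-D3(BJ)/def2-SVP, 8.0 eV, is larger than the gap from the HOMO of partner B to the LUMO of partner A at B3LYP-D3(BJ)/def2-SVP, 4.3 eV. Now the height you asked about: keeping the structures of the saddle point and of the minima on both sides as B3LYP-D3(BJ)/def2-SVP gave them, the barrier in electronic energy above the separated molecules in the gas phase is 63.1 kcal/mol at B3LYP-D3(BJ)/def2-SVP, 70.2 kcal/mol at ωB97M-V/def2-TZVP and 69.8 kcal/mol at M06-2X/def2-TZVP. The blind forecast of 44.0 kcal/mol for the barrier in electronic energy above the separated molecules at M06-2X/def2-TZVP//B3LYP-D3(BJ)/def2-SVP in the gas phase lies 25.8 kcal/mol under the calculated value.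

Let us go to the saddle point itself and take the new carbon-carbon bond. For reference, the path gives C4-C7 at 1.53 Å at the product end of the path. The saddle point has C4-C7 at 1.62 Å at the transition state. The forecast of 2.05 Å for C4-C7 is 0.43 Å longer than the calculated value.

Next comes the travelling hydrogen, at the atom that receives it. The reference here is H5-C1 at 1.10 Å at the product end of the path, and the optimised structure has H5-C1 at 1.24 Å at the transition state. The forecast of 1.45 Å for H5-C1 is 0.21 Å longer than the calculated value. At the atom H5 departs from, the path opens with C5-H5 at 1.09 Å at the reactant end of the path and then shows C5-H5 at 1.36 Å at the transition state. The other breaking bond goes from C4-C6 at 1.50 Å at the reactant end of the path to C4-C6 at 1.81 Å at the transition state.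

How far has each bond come? To answer that we need one definition: by bond order is meant the Wiberg bond order in the IAO basis, by charge the IAO charge, at B3LYP-D3(BJ)/def2-SVP. For the two forming bonds, the bond order of C4-C7 at the transition state, 0.83, is larger than that of H5-C1, 0.55. For the two breaking bonds, the bond order of C5-H5 at the transition state, 0.38, is smaller than that of C4-C6, 0.58. The remaining two bonds of the ring stand at a bond order of 2.19 for C6-C5 at the transition state and a bond order of 1.06 for C7-C1. Bond by bond, C4-C7 has covered 86% of the way to its product bond order, and H5-C1 has covered 59% of the way to its product bond order. On the breaking side, C5-H5 has covered 60% of the way to its product bond order, and C4-C6 has covered 44% of the way to its product bond order. Over the whole ring, the four forming and breaking bonds have made 62% of their change in bond order on average, with a synchronicity of 0.87 at the transition state. As for where the saddle point stands on the path, the blind forecast that the transition state would be late holds: the saddle point is late.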